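In the ketene `C[CH:7]=[C:6]=O`, C7 carries a methyl group and a hydrogen and is double-bonded to C6, which also bears the ketene oxygen. In the aldehyde `[O:4]=[CH:1]C1OCCO1`, C1 carries a hydrogen, is double-bonded to O4 and is joined to the ring carbon of a dioxolane that stands between its two ring oxygens. The product `C[C@H:7]1[C:6](=O)[O:4][C@@H:1]1C1OCCO1` contains a four-membered ring. C7-C1 is one new bond and C6-O4 is the other. C7-C6 drops to a single bond, and C1-O4 drops to a single bond.

From the structures one would expect O4 to act as the nucleophilic end of the carbonyl. One would also expect the central ketene carbon C6 to be strongly electrophilic. The forecaster reasoned that C6-O4 should therefore change earlier than C7-C1. It pictured an enolate-like ketene fragment facing an oxocarbenium-like C1 in a zwitterion-like arrangement. Only after that contact would the nucleophilic C7 close onto C1 and complete the ring. The forecaster concluded that the path should run in two stages through one transition state. It expected that transition state to be dominated by partial formation of the first bond, which would place it early along the path. The forecaster judged the uncatalysed reaction to be sluggish, since it thought that neither the methyl group on C7 nor the dioxolane on C1 would do much for the first event. From that reasoning it derived its estimate of the barrier.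

The path can now be followed from the reactant end, and two conventions apply along it. Unless something else is named, an energy here is an electronic energy at B3LYP-D3(BJ)/def2-SVP in the gas phase, and a barrier is counted from the complex of the two partners. The bond orders are of Wiberg's kind, in the IAO basis. The pairs to watch on the way up are C7 with C1 and C6 with O4. 23% into the stretch of the path in which the bonds change, the electronic energy at B3LYP-D3(BJ)/def2-SVP in the gas phase stands at 18.6 kcal/mol above the complex of the two partners; C7-C1 is 2.29 Å long (bond order 0.20), C6-O4 is 2.11 Å long (0.16).

Where does the summit of this profile lie? The transition state lies at 35% of the stretch of the path in which the bonds change. The saddle point carries a barrier of 21.1 kcal/mol in electronic energy above the complex of the two partners at B3LYP-D3(BJ)/def2-SVP in the gas phase. The companion figure is a barrier of 23.0 kcal/mol in electronic energy above the complex of the two partners at ωB97M-V/def2-TZVP//B3LYP-D3(BJ)/def2-SVP in the gas phase. On the height of the climb, the blind forecast of 25.0 kcal/mol for the barrier in electronic energy above the complex of the two partners at B3LYP-D3(BJ)/def2-SVP in the gas phase was 3.9 kcal/mol too high. The blind forecast that the transition state would be early holds: judged by how far the bond changes have come, the transition state is early.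

How do the two new bonds compare at that summit? C7-C1 and C6-O4 are about equally far along at the transition state. The next marker for each bond is the place where its change is halfway done. C7-C1 reaches half of its change at 44% of the stretch of the path in which the bonds change, and C6-O4 reaches half of its change at 47% of that stretch. As for the sequence, the blind forecast that C6-O4 would change before C7-C1 along the path stays open: the calculation does not settle it. The shape of the whole profile comes next: the forecast that the path would run in two stages does not hold: along the path the bonds change in one stage.

The product end of the stretch remains, and the same two pairs of atoms are the ones to read there. 99% into the stretch of the path in which the bonds change, the electronic energy at B3LYP-D3(BJ)/def2-SVP in the gas phase stands at 18.7 kcal/mol below the complex of the two partners; C7-C1 is 1.59 Å long (bond order 0.94), C6-O4 is 1.40 Å long (0.97).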